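`C/C(C#Cc1cc[c:4]([I:2])cc1)=C/CO/N=C1\CN2CC[C@H]1C2.[Cu:3]<-1([N:1]2C(CCC2)=O)<-[n]2ccccc2-c2[n]1cccc2>>[Cu:3]<-1([N:1]2C(CCC2)=O)(<-[n]2ccccc2-c2[n]1cccc2)([I:2])[c:4]1ccc(C#C/C(C)=C\CO/N=C2/[C@@H]3CN(CC3)C2)cc1`

From the bicyclic amine at the far end of the drawing, an oxime ether leads through its oxygen into the enyne chain, and the alkyne of that chain carries a benzene ring with I2 on C4, para to the alkyne. Beyond that ring lies Cu3, held by N1 and by both pyridine nitrogens. An arrow in the drawing is a bond whose two electrons come from the ligand. The ligands of Cu3 at the start include bipyridine and a deprotonated pyrrolidinone. The two molecules lie together as one complex at the start. The aryl halide is not yet bound to Cu3 at the start, and its approach is part of the climb. The change drawn is an oxidative addition of an aryl halide to a neutral copper complex. By the drawing, Cu3-C4 and Cu3-I2 form while C4-I2 breaks. The source of both energies and geometries is OrbMol v2 (a neural network potential). All three points were computed with paired spins, as a singlet.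

The forecaster saw the drawing, the kind of step, the method and a note on the starting form, but no number. The forecaster took the copper as an electron-rich centre whose anionic donor N1 pushed the filled metal orbitals up toward the C4-I2 antibonding orbital, yet reaching copper(III) still looked costly and the product looked crowded. It judged the weak, polarisable C4-I2 bond a good partner, with the alkynyl group helping a little by withdrawing electrons. The enyne tail and the bicyclic amine it treated as spectators, adding at most some dispersion contact in the starting minimum. That weakly held arene, it reasoned, stabilised the starting minimum a little and added to the climb, while the gas phase offered nothing to ease the charge separation at the transition state. It pictured the step as uphill, with the new bonds to Cu3 paying back much of the cost. The saddle point it drew as fairly late and triangular around Cu3, C4 and I2, with the bond from Cu3 to C4 almost formed and C4-I2 well stretched.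

OrbMol v2 imitates ωB97M-V/def2-TZVPD, and a small network trained at this level on similar steps corrected the electronic energies. Zero-point energy is left out of the electronic energies. Gas-phase electronic energy is meant, measured from the first minimum, unless said otherwise. The step costs a barrier that comes to 23.8 kcal/mol in electronic energy. The barrier starts from a single conformer and arrangement of the partners, and a lower one is not ruled out. For the barrier in electronic energy the guess stood at 27.0 kcal/mol, 3.2 kcal/mol too high. The end lies 17.7 kcal/mol above the start in electronic energy. The guess of 14.0 kcal/mol for the end minus the start in electronic energy turned out 3.7 kcal/mol too low. The thermal terms come from the potential without the correction. Those terms give 22.7 kcal/mol as the free energy of activation at 298 K and one atmosphere (low modes after Grimme). In free energy at 298 K, end minus start is 15.9 kcal/mol. C4-I2 passes from 2.09 Å at the start to 2.41 Å in the transition state and to 3.08 Å at the end. On C4-I2 at the saddle point the forecaster gave 2.38 Å, which is 0.03 Å too short. Cu3-C4 is 2.06 Å at the transition state and 1.90 Å at the end. The guess of 2.00 Å for Cu3-C4 at the transition state turned out 0.06 Å too short. Cu3-I2 moves from 2.55 Å at the transition state to 2.49 Å at the end. The angle C4-Cu3-I2 moves from 62° in the transition state to 88° at the end. The other steps of the cycle were left out. At the end of this step one nitrogen of the chelating ligand is held only loosely by copper.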